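Start with what sits on the reacting atoms in `CC[C:4]#[N+:8][CH2-:1].C[C:9]#[C:6]c1cccc(Cl)c1>>CC[C:4]1=[N:8][CH2:1][C:9](C)=[C:6]1c1cccc(Cl)c1`. C4 carries an ethyl group and a triple bond to the positively charged N8. Next to N8 sits C1, a methylene carbon with the formal negative charge. On the alkyne, C9 carries a methyl group and C6 a meta-chlorophenyl ring. As drawn, from left to right, this step is a 1,3-dipolar cycloaddition of a nitrile ylide to an alkyne. Which bonds must form? C4-C6 and C1-C9 are the new bonds. The product as drawn holds a five-membered ring.

What height should you give the barrier from these structures alone? The forecaster pictured the filled orbital of the dipole mainly on C1, probably mistakenly, as a simple nitrile ylide usually has the larger coefficient on the nitrile carbon, here C4. It reasoned that the aryl group should put the larger empty-orbital coefficient on C9. On the forecaster's picture, pairing C1 with C9 should keep the barrier down. Two substituents on the alkyne and aryl conjugation in the reactant should push it up again. For the reaction energy, two new carbon-carbon sigma bonds should outweigh the lost alkyne pi bond and the delocalised pi system of the dipole. The ring double bond should also gain conjugation with the aryl ring. The loss of conjugation between the aryl group and the triple bond should trim that only slightly.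

So how high is the climb? For what comes, energies are given in electronic energy at ωB97M-V/def2-TZVP//B3LYP-D3(BJ)/def2-SVP in the gas phase and a barrier is counted from the separated molecules, unless something else is named. The calculation gives a barrier of 8.5 kcal/mol above the separated molecules, in electronic energy at ωB97M-V/def2-TZVP//B3LYP-D3(BJ)/def2-SVP in the gas phase. For the height of that saddle point, the blind forecast of 11.0 kcal/mol for the barrier in electronic energy above the separated molecules at ωB97M-V/def2-TZVP//B3LYP-D3(BJ)/def2-SVP in the gas phase proved 2.5 kcal/mol too high.

From where do you count, though? Start the count at the complex and you meet a barrier of 14.5 kcal/mol above the complex of the two partners, in electronic energy at ωB97M-V/def2-TZVP//B3LYP-D3(BJ)/def2-SVP in the gas phase. Counted from the complex of the two partners the barrier in electronic energy at B3LYP-D3(BJ)/def2-SVP in the gas phase is 8.1 kcal/mol higher than counted from the separated molecules. The depth of the complex is no sharp number here: in a double-zeta basis close partners borrow each other's basis functions, and that lowers both the complex and the transition state by a few kcal/mol against the separated molecules.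

Now hold the structures fixed and change only the level. One set of structures, the saddle point and the minima on both sides as optimised at B3LYP-D3(BJ)/def2-SVP, gives a barrier in electronic energy above the separated molecules in the gas phase of 5.6 kcal/mol at B3LYP-D3(BJ)/def2-SVP, 4.2 kcal/mol at B3LYP-D3(BJ)/6-31G(d), 7.3 kcal/mol at B3LYP-D3(BJ)/def2-TZVP, 8.4 kcal/mol at ωB97X-D/6-311+G(d,p) and 8.5 kcal/mol at ωB97M-V/def2-TZVP. Take the shifts one at a time. Set against B3LYP-D3(BJ)/def2-SVP, B3LYP-D3(BJ)/6-31G(d)//B3LYP-D3(BJ)/def2-SVP lowers the barrier, counted from the separated molecules, by 1.4 kcal/mol; both barriers are in electronic energy in the gas phase. Next, set against B3LYP-D3(BJ)/def2-SVP, B3LYP-D3(BJ)/def2-TZVP//B3LYP-D3(BJ)/def2-SVP raises the barrier, counted from the separated molecules, by 1.7 kcal/mol; both barriers are in electronic energy in the gas phase. Third, set against B3LYP-D3(BJ)/def2-SVP, ωB97X-D/6-311+G(d,p)//B3LYP-D3(BJ)/def2-SVP raises the barrier, counted from the separated molecules, by 2.8 kcal/mol; both barriers are in electronic energy in the gas phase.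

And what does a continuum around the molecules do to the climb? The barrier, counted from the separated molecules, rises by 1.1 kcal/mol on the way from the gas phase into a conductor-like polarizable continuum model of toluene, at B3LYP-D3(BJ)/def2-SVP, in electronic energy, and the barrier, counted from the separated molecules, rises by 2.2 kcal/mol on the way from the gas phase into the SMD (solvation model based on density) continuum model of toluene, at B3LYP-D3(BJ)/def2-SVP, in electronic energy. Then the barrier, counted from the separated molecules, rises by 1.9 kcal/mol on the way from the gas phase into a conductor-like polarizable continuum model of acetonitrile, at B3LYP-D3(BJ)/def2-SVP, in electronic energy, and the barrier, counted from the separated molecules, rises by 2.6 kcal/mol on the way from the gas phase into the SMD (solvation model based on density) continuum model of acetonitrile, at B3LYP-D3(BJ)/def2-SVP, in electronic energy.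

Where does the step lead? The calculation finds a reaction energy of -95.0 kcal/mol between the separate, relaxed molecules of the two sides, in electronic energy at ωB97M-V/def2-TZVP//B3LYP-D3(BJ)/def2-SVP in the gas phase. The blind forecast of -72.0 kcal/mol for the reaction energy in electronic energy between the separate, relaxed molecules of the two sides at ωB97M-V/def2-TZVP//B3LYP-D3(BJ)/def2-SVP in the gas phase proved 23.0 kcal/mol too high. The path holds a reaction energy of -89.0 kcal/mol between the minima at the two ends of the path, in electronic energy at ωB97M-V/def2-TZVP//B3LYP-D3(BJ)/def2-SVP in the gas phase. You also get a reaction energy of -82.1 kcal/mol between the minima at the two ends of the path, in electronic energy at B3LYP-D3(BJ)/def2-SVP in the gas phase.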